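`COc1cccc([N+:9](=[CH2:4])[C-:1](C#N)[C:3](C)=[O:6])c1`

What does the aryl group on N9 do to a ring closure in which N9 itself gains no new bond? The case to hold in view is the 3-methoxyphenyl member, drawn with its reacting atoms labelled as `COc1cccc([N+:9](=[CH2:4])[C-:1](C#N)[C:3](C)=[O:6])c1>>COc1cccc([N:9]2[CH2:4][O:6][C:3](C)=[C:1]2C#N)c1`. Its partner in the pair, the 2-chlorophenyl member, starts from `[CH2:4]=[N+:9](c1ccccc1Cl)[C-:1](C#N)[C:3](C)=[O:6]`, and the two differ in that one aryl group and in nothing else. Reading the drawing, C4 is the methylene carbon on N9 and O6 the oxygen of the acetyl group on C1. C4-O6 forms, C3-O6 drops to a single bond, C1-C3 rises to a double bond and N9-C4 drops to a single bond. The product, `COc1cccc([N:9]2[CH2:4][O:6][C:3](C)=[C:1]2C#N)c1`, holds a five-membered ring. The varied group stands on N9, and N9 is bonded to C4, one of the two atoms of the new bond; the group itself sits next to that bond, on neither end of it.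

Two questions are open. Does the exchange of aryl groups alter the barrier at all, and in which direction? And what stands at C4-O6 when each member reaches its transition state?

Here the level is ωB97M-V/def2-TZVP//B3LYP-D3(BJ)/def2-SVP in the gas phase, energies are told in electronic energy and a barrier is measured from the reactant at its lowest located minimum, save where something else is named. In the calculation, from the 2-chlorophenyl member to the 3-methoxyphenyl member the barrier in electronic energy above the reactant at its lowest located minimum at ωB97M-V/def2-TZVP//B3LYP-D3(BJ)/def2-SVP in the gas phase goes down by 1.2 kcal/mol, from 5.8 kcal/mol to 4.6 kcal/mol. Beside this stands a second comparison: the barrier in electronic energy above the reactant at its lowest located minimum at B3LYP-D3(BJ)/def2-SVP in the gas phase for the 2-chlorophenyl member, 7.1 kcal/mol, is higher than that for the 3-methoxyphenyl member, 5.9 kcal/mol.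

Attention now passes to the two transition states, and to the one bond that forms beside the varied group. Bond orders are Wiberg bond orders in the IAO basis, at B3LYP-D3(BJ)/def2-SVP. How long is C4-O6 at the saddle point in each member? C4-O6 at the transition state of the 3-methoxyphenyl member, 2.05 Å, is shorter than that bond at the transition state of the 2-chlorophenyl member, 2.12 Å. How far has the same bond come by bond order? The share of its change in bond order that C4-O6 has made at the transition state of the 2-chlorophenyl member, 28%, and that at the transition state of the 3-methoxyphenyl member, 32%, are about the same. On the position of the saddle point along the path, the transition state is early in both members. Each step ends at its ring product, and there the reaction energy in electronic energy between the reactant and the product, each at its lowest located minimum at ωB97M-V/def2-TZVP//B3LYP-D3(BJ)/def2-SVP in the gas phase for the 3-methoxyphenyl member, -12.1 kcal/mol, is higher than that for the 2-chlorophenyl member, -14.5 kcal/mol.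

Does the C4-O6 distance at the transition state go along with the barrier in this pair? In this pair the lower barrier in electronic energy above the reactant at its lowest located minimum at ωB97M-V/def2-TZVP//B3LYP-D3(BJ)/def2-SVP in the gas phase goes with the shorter C4-O6 distance at the transition state.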